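`N#Cc1cccc([C@:2]2(c3ccccc3)[CH2:5][C:8](=O)[O:3]2)c1`

Bonds that have to be made and broken, by label: C5-C8, C2-O3, C5-C2 and O3-C8, all in this reaction: `N#Cc1cccc([C@:2]2(c3ccccc3)[CH2:5][C:8](=O)[O:3]2)c1>>N#Cc1cccc([C:2](c2ccccc2)=[CH2:5])c1.O=[C:8]=[O:3]`. The step drawn here, read from left to right, is a loss of carbon dioxide from a beta-lactone ([2+2] cycloreversion to an alkene).

Reactant first, for my own later reference. It is a lactone with a four-membered ring of three carbons and one oxygen. Going round it, the atoms are C2, C5, C8 and O3, and O3 closes back onto C2. C2 carries no hydrogen: its four neighbours are O3, C5 and two aryl groups, one a plain phenyl ring, the other a phenyl ring with a cyano group meta to the point of attachment. C2 is also a stereocentre, drawn with one defined configuration. C5 is a methylene carbon between C2 and C8, and nothing but its two hydrogens sits on it. C8 is the carbonyl carbon of the lactone: it has its exocyclic oxygen, plus C5 and O3 as ring neighbours. O3 is the ring oxygen and bears no substituent.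

Now the changes. Two bonds break, C5-C8 and C2-O3. They are opposite edges of the ring, so the ring opens into two fragments: C2 with C5, and C8 with O3. No bond forms between atoms that were unconnected. The two remaining ring bonds stay in place: C5-C2 rises to a double bond, and O3-C8 rises to a double bond.

Fragment one is the alkene product. C2 keeps both aryl groups and ends with three neighbours, so it is a stereocentre no longer, and C5 keeps both hydrogens as a terminal methylene end. Fragment two is carbon dioxide: C8 leaves with O3 and the carbonyl oxygen, double-bonded to each. The cyano group and both aryl rings are drawn the same on both sides.

What I want from the path: where does its saddle point lie between the lactone and the two products, and where does this step stand among its relatives?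

At B3LYP-D3(BJ)/def2-SVP in the gas phase: electronic energies, counted from the minimum at the reactant end of the path; a bond's progress is the share made of its change in Wiberg bond order between the path's two ends. This step's barrier is 28.5 kcal/mol and its reaction energy -17.9 kcal/mol. The saddle point has C5-C8 at 1.67 Å (bond order 0.70) and C2-O3 at 2.29 Å (bond order 0.14). 56%: so far, on the mean, the two breaking bonds have come at the saddle point; over 142 steps of the class, computed alike, the median is 59%, and the middle eight tenths run from 57% to 60%: this step lies at the lower edge of that span, within a point of its end. Up to a reaction energy of -14.7 kcal/mol, their median, these steps make up the more downhill half, with saddle points at a median of 59%; the other half at 59%: within a point of each other: in this class the two halves do not part; this step is of the more downhill half. Taken class by class, 87 classes computed alike: the classes' saddle points lie at a median of 27% in the third with the most downhill median reaction energies (-107.9 kcal/mol to -31.5 kcal/mol), 39% in the middle third, 51% in the third at the uphill end (-9.5 kcal/mol to +39.7 kcal/mol); this step's class, at -14.7 kcal/mol, belongs to the middle third; for related steps textbooks know this direction, the more downhill the earlier the saddle point, as the Hammond postulate. In 0 of every 100 steps of this step's class the bond that stands in C5-C8's place is further along at the saddle point than the one in C2-O3's, in 98 the other way round; in 2 the two are level or no call can be made; in this step C2-O3 is the further along. In this step's class the bonds have come within 2 points of the class's median in eight of ten or more of the steps: so much to allow for on a next step of the class. This step's barrier is better taken from ωB97M-V/def2-TZVP, which on the same geometries gives 36.0 kcal/mol.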